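What sits on the reacting atoms? In `O=[C:3]=[C:6](F)F.C[Si](C)(C)[C:9]#[CH:1]>>C[Si](C)(C)[C:9]1=[CH:1][C:3](=O)[C:6]1(F)F` the ketene `O=[C:3]=[C:6](F)F` carries two fluorines on C6 and an oxygen on C3, while the alkyne `[CH:1]#[C:9][Si](C)(C)C` carries a hydrogen on C1 and the trimethylsilyl group on C9. Two bonds form, C6-C9 and C3-C1. C6-C3 drops to a single bond, and C1-C9 drops from a triple to a double bond. The product `C[Si](C)(C)C1=CC(=O)C1(F)F` is drawn with a four-membered ring.

What differs between the members? The ketene stays the same, and only the group on C9 changes. The chloro member starts from `[CH:1]#[C:9]Cl`, the tert-butyl member from `[CH:1]#[C:9]C(C)(C)C` and the trifluoromethyl member from `[CH:1]#[C:9]C(F)(F)F`. Grouped by the atom joined to C9, that gives silicon in the trimethylsilyl member and chlorine in the chloro member. The tert-butyl and trifluoromethyl members both have carbon there, bearing three methyl groups in one and three fluorines in the other.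

From these drawings alone, what would one expect? The forecaster reasoned that the alkyne would act as the nucleophile toward C3. The forecaster pictured C9 taking on positive character. It reasoned that the group on C9 would decide the barrier by how well it supported that center. The tert-butyl group was expected to be the best donor and to give the lowest barrier. The trimethylsilyl group should come second because silicon was thought to help such a center less than an alkyl branch would. Chlorine was expected to give a higher barrier than those two because its withdrawal would make the alkyne a poorer nucleophile. The trifluoromethyl group should give the highest barrier of all because it would deplete the alkyne and donate nothing.

Before any barrier means anything, one has to know where it is counted from and how. Barriers are counted from the separated molecules; unless something else is named they are given in electronic energy, in the gas phase, at ωB97M-V/def2-TZVP//B3LYP-D3(BJ)/def2-SVP. The blind forecast that the barriers would rise in the order the tert-butyl member, the trimethylsilyl member, the chloro member and the trifluoromethyl member holds as far as the calculation tells them apart: in rising order of the barrier in electronic energy above the separated molecules at ωB97M-V/def2-TZVP//B3LYP-D3(BJ)/def2-SVP in the gas phase: the tert-butyl member, 4.6 kcal/mol, and the trimethylsilyl member, 4.7 kcal/mol, about the same; the chloro member, 10.9 kcal/mol; the trifluoromethyl member, 13.8 kcal/mol. The spread comes to a range of 9.2 kcal/mol between the lowest and the highest value of the barrier in electronic energy above the separated molecules at ωB97M-V/def2-TZVP//B3LYP-D3(BJ)/def2-SVP in the gas phase in the series.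

Order alone leaves the sceptic asking what changes along with it. Start with the overall reaction. In rising order of the reaction energy in electronic energy between the separate, relaxed molecules of the two sides at ωB97M-V/def2-TZVP//B3LYP-D3(BJ)/def2-SVP in the gas phase: the chloro member, -78.0 kcal/mol; the tert-butyl member, -74.8 kcal/mol; the trifluoromethyl member, -73.0 kcal/mol; the trimethylsilyl member, -66.9 kcal/mol. Does the reaction energy go along with the barrier here?

Among the four members, in three of the five pairs that differ in both, the lower barrier in electronic energy above the separated molecules at ωB97M-V/def2-TZVP//B3LYP-D3(BJ)/def2-SVP in the gas phase goes with the higher reaction energy between the separate, relaxed molecules of the two sides, in the other two with the lower: the two do not go one way together.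

The next thing to inspect is the contact between C6 and C9 at the saddle point. In rising order of the length of C6-C9 at the transition state: the trifluoromethyl member, 2.76 Å, and the trimethylsilyl member, 2.76 Å, about the same; the tert-butyl member, 2.82 Å; the chloro member, 2.90 Å. Does the C6-C9 distance go along with the barrier here?

Among the four members, in two of the four pairs that differ in both, the lower barrier in electronic energy above the separated molecules at ωB97M-V/def2-TZVP//B3LYP-D3(BJ)/def2-SVP in the gas phase goes with the shorter C6-C9 distance at the transition state, in the other two with the longer: the two do not go one way together; in one further pair the barrier differs though that distance does not.

Next come the charges. Bond orders are Wiberg bond orders in the IAO basis and charges are IAO charges, at B3LYP-D3(BJ)/def2-SVP. What does the carbon bearing the varied group carry? In rising order of the charge on C9 at the transition state: the trimethylsilyl member, -0.22 e; the chloro member, -0.04 e, and the trifluoromethyl member, -0.02 e, about the same; the tert-butyl member, 0.08 e. Does the charge on C9 go along with the barrier here?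

Among the four members, in two of the four pairs that differ in both, the lower barrier in electronic energy above the separated molecules at ωB97M-V/def2-TZVP//B3LYP-D3(BJ)/def2-SVP in the gas phase goes with the more negative charge on C9 at the transition state, in the other two with the more positive: the two do not go one way together; in one further pair the barrier differs though that charge does not.

Two neighbouring atoms remain to be checked, C1 on the alkyne and C6 on the ketene. For the alkyne end, in rising order of the charge on C1 at the transition state: the chloro member, -0.20 e, and the tert-butyl member, -0.19 e, about the same; the trimethylsilyl member, -0.15 e; the trifluoromethyl member, -0.12 e. On the ketene side, in rising order of the charge on C6 at the transition state: the tert-butyl member, 0.36 e, and the chloro member, 0.37 e, and the trimethylsilyl member, 0.37 e, about the same; the trifluoromethyl member, 0.40 e.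

How far along the path do these saddle points stand? The transition state is early in all four members. On average the two forming bonds stand at 20% of their change in bond order at the transition state of the trimethylsilyl member, and on average the two forming bonds stand at 23% of their change in bond order at the transition state of the trifluoromethyl member. How evenly do the two new bonds change? In rising order of the synchronicity at the transition state: the chloro member, 0.38, and the tert-butyl member, 0.38, and the trimethylsilyl member, 0.42, about the same; the trifluoromethyl member, 0.48. Which of them has come further in a given member? At the transition state of the trimethylsilyl member, C3-C1 is further along than C6-C9, and at the transition state of the trifluoromethyl member, C6-C9 is less advanced than C3-C1.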